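The ring of atoms in which the bonds change holds five atoms at the saddle point, and it comes from this reaction as drawn: `CCC[N-:7]/[N+:2](C)=[N:9]/C.[CH:5]#[CH:8]>>CCC[N:7]1[N:2](C)[N:9](C)[CH:5]=[CH:8]1`. As drawn, from left to right, this step is a 1,3-dipolar cycloaddition of an azimine to an alkyne.

The azimine `CCC[N-:7]/[N+:2](C)=[N:9]/C` is an open chain of three nitrogen atoms, N7, N2 and N9, with N2 in the middle. N7 stands at one end of the chain, where it bears a propyl group and a negative formal charge. N2 bears a methyl group and a positive formal charge. N9 stands at the other end and bears a methyl group of its own. N9-N2 is drawn as a double bond. The alkyne `[CH:5]#[CH:8]` has two carbon atoms, C5 and C8, joined by a triple bond, and each of them bears one hydrogen atom and no other group. As drawn, nothing on the alkyne marks one carbon off from the other.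

Two bonds form, and each joins an end of the nitrogen chain to a carbon of the alkyne. N9-C5 is one new bond and N7-C8 is the other. In the same step, C5-C8 drops to a double bond and N9-N2 drops to a single bond. N7-N2 is drawn as a single bond on both sides of the arrow.

The product `CCC[N:7]1[CH:8]=[CH:5][N:9](C)[N:2]1C` is a five-membered ring of three nitrogen atoms and two carbon atoms. No atom in it carries a formal charge. Each ring nitrogen now has three single bonds, with the propyl group on N7 and a methyl group on each of N2 and N9, and C5 and C8 each bear one hydrogen atom on either end of the new ring double bond.

B3LYP-D3(BJ)/def2-SVP for energies, geometries and harmonic frequencies alike, ideal gases at 298.15 K and 1 atm each; in this class two molecules meet at the saddle point, and barriers count from the separated molecules. A Gibbs free energy of activation adds to the electronic barrier the changes in zero-point energy, thermal enthalpy and, times minus the temperature, entropy. A correction of +11.7 kcal/mol leads from 14.1 kcal/mol in electronic energy to 25.8 kcal/mol in free energy. By itself the entropy term is +11.1 kcal/mol: two molecules that moved freely are one unit at the saddle point, and that motion is now vibration. 338 reactions counted for the class: a median correction of +13.7 kcal/mol, four in five between +12.1 kcal/mol and +14.7 kcal/mol; here it lies under that range. A margin of 1.6 kcal/mol around the electronic barrier plus 13.7 kcal/mol took in at least four in five of these reactions: keep it for a further reaction. For this reaction the sum is 27.8 kcal/mol, the computed barrier 25.8 kcal/mol: a gap of 2.0 kcal/mol, outside the margin.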